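On the alkene of `CC(C)O[CH:9]=[C:6](C)C`, C9 carries an isopropoxy group through its oxygen and one hydrogen, while C6 carries two methyl groups. In `[CH:5]#[N+:3][CH2-:2]`, C2 is a methylene end with a formal negative charge, N3 bears the formal positive charge, and C5 carries one hydrogen. The whole step is drawn as `[CH:5]#[N+:3][CH2-:2].CC(C)O[CH:9]=[C:6](C)C>>CC(C)O[C@H:9]1[CH:5]=[N:3][CH2:2][C:6]1(C)C`.

As drawn, from left to right, this step is a 1,3-dipolar cycloaddition of a nitrile ylide to an alkene.

Which bonds must form? Two bonds form, C5-C9 and C2-C6. The product `CC(C)O[C@H]1C=NCC1(C)C` holds a five-membered ring.

How high should the climb be? The forecaster reasoned that the ylide was a very reactive dipole that would add readily to a plain alkene. It thought the alkoxy group and the two methyl groups made this alkene electron-rich. That should be a poor match for a dipole with its nucleophilic end at C2 (probably the forecaster's mistake, as in this ylide that end is usually placed at C5), so the frontier-orbital gap should widen and the barrier should rise. One would also expect a cost from bringing C2 onto a carbon with two methyl groups, and from the isopropoxy group beside the other forming bond.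

How far down should the product lie? The forecaster reasoned that the weak, charge-separated ylide and an alkene pi bond would give way to two new sigma bonds and an imine. It expected that change to release energy, and it expected the two methyl groups and the ether to trim that release.

What does the calculation say of the barrier? The level is ωB97M-V/def2-TZVP//B3LYP-D3(BJ)/def2-SVP in the gas phase, the energies are given in electronic energy and a barrier is counted from the separated molecules, unless something else is named. The calculation gives a barrier of 12.1 kcal/mol at ωB97M-V/def2-TZVP//B3LYP-D3(BJ)/def2-SVP in the gas phase, in electronic energy, above the separated molecules. The blind forecast of 12.0 kcal/mol for the barrier in electronic energy above the separated molecules at ωB97M-V/def2-TZVP//B3LYP-D3(BJ)/def2-SVP in the gas phase proved 0.1 kcal/mol too low, which counts as a hit.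

What does the kind of energy do to that number? Zero-point energy brings a barrier of 13.7 kcal/mol at ωB97M-V/def2-TZVP//B3LYP-D3(BJ)/def2-SVP in the gas phase, in electronic energy with zero-point energy, above the separated molecules. Enthalpy comes to a barrier of 13.0 kcal/mol at ωB97M-V/def2-TZVP//B3LYP-D3(BJ)/def2-SVP in the gas phase, in enthalpy, above the separated molecules. Free energy stands at a barrier of 26.0 kcal/mol at ωB97M-V/def2-TZVP//B3LYP-D3(BJ)/def2-SVP in the gas phase, in free energy (harmonic, 1 atm), above the separated molecules. The treatment of low modes then gives a barrier of 26.3 kcal/mol at ωB97M-V/def2-TZVP//B3LYP-D3(BJ)/def2-SVP in the gas phase, in free energy (low modes after Grimme, 1 atm), above the separated molecules. For a dissolved species, the standard state of a free energy is the fixed reference concentration at which that species is counted. The harmonic treatment then stands at a barrier of 24.1 kcal/mol at ωB97M-V/def2-TZVP//B3LYP-D3(BJ)/def2-SVP in the gas phase, in free energy (harmonic, 1 M), above the separated molecules. With the low modes treated as well, the figure is a barrier of 24.4 kcal/mol at ωB97M-V/def2-TZVP//B3LYP-D3(BJ)/def2-SVP in the gas phase, in free energy (low modes after Grimme, 1 M), above the separated molecules.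

What do other levels make of the same geometries? Level after level on the same structures (the saddle point and the minima on both sides, from B3LYP-D3(BJ)/def2-SVP), the barrier in electronic energy above the separated molecules in the gas phase reads 9.0 kcal/mol at B3LYP-D3(BJ)/def2-SVP, 15.3 kcal/mol at B3LYP/6-31G(d), 12.9 kcal/mol at M06-2X/def2-TZVP, 8.3 kcal/mol at PBE0-D3(BJ)/def2-SVP and 12.1 kcal/mol at ωB97M-V/def2-TZVP. Starting from the geometry's own level, from B3LYP-D3(BJ)/def2-SVP to B3LYP/6-31G(d)//B3LYP-D3(BJ)/def2-SVP the barrier, counted from the separated molecules, rises by 6.3 kcal/mol; both barriers are in electronic energy in the gas phase. Next, from B3LYP-D3(BJ)/def2-SVP to M06-2X/def2-TZVP//B3LYP-D3(BJ)/def2-SVP the barrier, counted from the separated molecules, rises by 3.9 kcal/mol; both barriers are in electronic energy in the gas phase. Last, from B3LYP-D3(BJ)/def2-SVP to PBE0-D3(BJ)/def2-SVP//B3LYP-D3(BJ)/def2-SVP the barrier, counted from the separated molecules, moves by 0.7 kcal/mol: the two values count as about the same; both barriers are in electronic energy in the gas phase.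

Where does the step lead? The reaction has a -71.4 kcal/mol reaction energy at ωB97M-V/def2-TZVP//B3LYP-D3(BJ)/def2-SVP in the gas phase, in electronic energy, between the separate, relaxed molecules of the two sides. The blind forecast of -58.0 kcal/mol for the reaction energy in electronic energy between the separate, relaxed molecules of the two sides at ωB97M-V/def2-TZVP//B3LYP-D3(BJ)/def2-SVP in the gas phase proved 13.4 kcal/mol too high. The path shows a -65.3 kcal/mol reaction energy at ωB97M-V/def2-TZVP//B3LYP-D3(BJ)/def2-SVP in the gas phase, in electronic energy, between the minima at the two ends of the path. The geometry's own level gives a -56.7 kcal/mol reaction energy at B3LYP-D3(BJ)/def2-SVP in the gas phase, in electronic energy, between the minima at the two ends of the path.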